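In `CC(=O)O[C:1]1=[C:6](C)[C:8](=[O:9])[C:5](=[O:4])[O:10]1>>CC(=O)O[C:1]([C:6](C)=[C:8]=[O:9])=[O:10].[C-:5]#[O+:4]` the bonds that have to break are O10-C5 and C5-C8, and no bond has to be made between atoms that were apart. The step drawn here, read from left to right, is a loss of carbon monoxide from a furan-2,3-dione to an alpha-oxoketene.

What are you looking at on the left? You have a five-membered ring of C1, C6, C8, C5 and O10, and O10 is its only ring oxygen. C1 and C6 share the ring's double bond. Besides its ring bonds, C1 carries the acetoxy group, and C6 carries a methyl group. C8 bears O9 as a carbonyl oxygen. C5, its neighbour in the ring, bears O4 as a carbonyl oxygen, and C5 is also the ring carbon bonded to O10. You therefore have two carbonyl carbons side by side, and only C5 is bonded to the ring oxygen.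

Which atoms leave? Look at C5: its two ring bonds are exactly the two that break, and it bears nothing beyond O4, so C5 departs with O4 as one small molecule. What happens to the bonds that remain? O10-C1 rises to a double bond. C6-C1 drops to a single bond. C8-C6 rises to a double bond. C5-O4 rises to a triple bond.

And what stands on the right? The ring is gone, and you have carbon monoxide beside an open chain. In that chain C1 is a carbonyl carbon bearing O10 and the acetoxy group, and C6, with its methyl group, begins the ketene unit that runs through C8 to O9.

Electronic energies in the gas phase, barriers from the reactant at its lowest located minimum; both levels on geometries from B3LYP-D3(BJ)/def2-SVP. This step's barrier reads 22.8 kcal/mol at B3LYP-D3(BJ)/def2-SVP and 22.6 kcal/mol at ωB97M-V/def2-TZVP, a move by -0.2 kcal/mol. For that change the class's median is -0.5 kcal/mol over 219 steps computed alike; eight of ten lie between -2.4 kcal/mol and +0.3 kcal/mol; this step lies inside that span. Between B3LYP-D3(BJ)/def2-SVP and ωB97M-V/def2-TZVP the class's median move is small, -0.5 kcal/mol: on a next step of this class computed alike it is the allowance that counts: 1.9 kcal/mol around the barrier at B3LYP-D3(BJ)/def2-SVP with the median added, as in eight of ten or more of these steps. Held against this step: the sum, 22.3 kcal/mol, lies 0.3 kcal/mol from the barrier at ωB97M-V/def2-TZVP, 22.6 kcal/mol: inside the allowance.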